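`[BH3-:6][NH3+:1].C1CC([C:8](C2CC2)=[O:9])C1`

At the carbonyl carbon C8 sit a cyclobutyl group and a cyclopropyl group, with O9 double-bonded to it, while in the other molecule boron B6 and nitrogen N1 are joined to each other and each carries three hydrogens: `[BH3-:6][NH3+:1].C1CC([C:8](C2CC2)=[O:9])C1>>[BH2:6][NH2:1].C1CC([C@@H:8](C2CC2)[OH:9])C1`. As drawn, from left to right, this step is a transfer of two hydrogens from an amine borane to a carbonyl group. The left side holds ammonia borane and cyclobutyl cyclopropyl ketone. In ammonia borane as drawn, B6 has a formal negative charge and N1 a formal positive charge; H6 is one of the hydrogens on B6, and H1 is one of the hydrogens on N1. The right side holds two neutral molecules. One is the aminoborane `[BH2:6][NH2:1]`, where B6 and N1 each carry two hydrogens and no formal charge. The other is the alcohol `[OH:9][C@@H:8](C1CCC1)C1CC1`, cyclobutyl(cyclopropyl)methanol. H6 passes from B6 to C8: B6-H6 is lost and H6-C8 is a new bond. H1 passes from N1 to O9: H1-N1 breaks and H1-O9 forms. C8-O9 drops to a single bond. On the product side C8 bears four different groups, namely the former H6, the hydroxyl oxygen O9, the cyclobutyl group and the cyclopropyl group, and the alcohol is drawn as one mirror-image form. The energies are electronic, in the gas phase; one set of geometries, optimised at B3LYP-D3(BJ)/def2-SVP, serves both levels; a reaction energy is the difference between the separate, relaxed molecules of the two sides. The reaction energy of this step is -18.6 kcal/mol at M06-2X/def2-TZVP, -16.4 kcal/mol at ωB97M-V/def2-TZVP; the shift is +2.2 kcal/mol. In this class, with 296 steps counted, the shift has its median at +2.3 kcal/mol; +2.0 kcal/mol to +2.7 kcal/mol holds eight of ten; among those counted, this step lies inside that span. As to a further step of the class, the reaction energy at ωB97M-V/def2-TZVP is estimated as the one at M06-2X/def2-TZVP plus 2.3 kcal/mol, allowing 0.4 kcal/mol, that span's farthest reach from its median; the margin is on the shift between the two levels alone, not on how accurate either level is. Worked on this step, -18.6 kcal/mol plus 2.3 kcal/mol makes -16.3 kcal/mol, where ωB97M-V/def2-TZVP gives -16.4 kcal/mol, 0.1 kcal/mol away, inside the margin.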